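Take the reaction `c1ccc([N-:7][N+:6]#[CH:2])cc1.[CH2:8]=[O:4]>>c1ccc([N:7]2[N:6]=[CH:2][O:4][CH2:8]2)cc1` and ask what you have to make and break: C2-O4 and N7-C8 are the two new bonds, and no pair of atoms joined on the left stands apart on the right.

The step drawn here, read from left to right, is a 1,3-dipolar cycloaddition of a nitrile imine to a carbonyl group.

What are the two molecules on the left? One is `[CH:2]#[N+:6][N-:7]c1ccccc1`, built on a chain of three atoms, C2, N6 and N7. C2 carries one hydrogen and is joined to N6 by a triple bond. N6 bears the formal positive charge and N7 the formal negative charge, and a phenyl ring stands on N7. The other molecule is formaldehyde, `[CH2:8]=[O:4]`, in which C8 carries two hydrogens and is double-bonded to O4.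

And on the right? You have a single neutral molecule, `[CH:2]1=[N:6][N:7](c2ccccc2)[CH2:8][O:4]1`, with a five-membered ring made up of N7, N6, C2, O4 and C8. What has become of the multiple bonds? C2-N6 is a double bond in this ring, and O4-C8 drops to a single bond. What sits at the reacting atoms? C2 bears a hydrogen, C8 is a methylene group between O4 and N7, and N7 bears the phenyl ring.

Each reaction energy is taken between the separate, relaxed molecules of the two sides; the geometries come from B3LYP-D3(BJ)/def2-SVP and stay the same at both levels; the energies are electronic, in the gas phase.

At M06-2X/def2-TZVP this step's reaction energy is -59.2 kcal/mol; at ωB97M-V/def2-TZVP it is -60.3 kcal/mol: a shift of -1.1 kcal/mol.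

Among the 67 steps counted for this class, the shift has its median at -2.0 kcal/mol; -2.9 kcal/mol to -1.3 kcal/mol holds eight of ten; this step, one of those counted, lies over that span.

For a further step of this class, take 2.0 kcal/mol off the value at M06-2X/def2-TZVP, and the result estimates that step's reaction energy at ωB97M-V/def2-TZVP, allowing 0.9 kcal/mol (how far that span reaches from its median); such a margin covers the move from one level to the other and says nothing of the error left at the second.

For this step the rule yields -59.2 kcal/mol less 2.0 kcal/mol, that is -61.2 kcal/mol, against -60.3 kcal/mol at ωB97M-V/def2-TZVP, a gap of 0.9 kcal/mol, inside the margin; since the margin is the span's longer side, a step beyond the end nearer the median can still lie inside it.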